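Bonds to make and break in `COC(C)(C)[C:8]#[CH:6].C[BH:4]C>>COC(C)(C)[C:8](=[CH2:6])[B:4](C)C`: C8-B4 and C6-H4 form, B4-H4 breaks. The step drawn here, read from left to right, is a hydroboration of an alkyne by a free monomeric borane, boron and hydrogen adding to one side over four centres.

Left side, two neutral molecules. The alkyne `[CH:6]#[C:8]C(C)(C)OC` has C6 at its open end, carrying one hydrogen, and C8 as the inner alkyne carbon. Besides its triple bond to C6, C8 has one further neighbour, a carbon that bears two methyl groups and a methoxy group. The borane `C[BH:4]C` is dimethylborane: B4 has three neighbours, namely two methyl groups and H4.

Right side, one neutral molecule, the alkenylborane `[CH2:6]=[C:8]([B:4](C)C)C(C)(C)OC`. C8-C6, triple on the left, is a double bond here. B4 sits on C8, the inner carbon, the one carrying the methoxy-bearing carbon. H4 passes from B4 to C6, the end carbon, which then holds two hydrogens, its own and H4, as a methylene end. Both substituents of the new alkene are on C8, and C6 carries none. B4 has three neighbours on this side as well, now C8 and its two methyl groups, with three boron-carbon bonds in place of two boron-carbon bonds and one to hydrogen.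

A reaction energy is the difference between the separate, relaxed molecules of the two sides; one set of geometries, optimised at B3LYP-D3(BJ)/def2-SVP, serves both levels; the energies are electronic, in the gas phase. From B3LYP-D3(BJ)/def2-SVP to ωB97M-V/def2-TZVP this step's reaction energy goes from -52.2 kcal/mol to -48.6 kcal/mol; that is a shift of +3.6 kcal/mol. Over 104 counted steps of this class, shifts run from +2.8 kcal/mol to +4.4 kcal/mol in eight cases of ten, with a median of +3.6 kcal/mol; among those counted, this step lies inside that span. As to a further step of the class, its reaction energy at B3LYP-D3(BJ)/def2-SVP plus 3.6 kcal/mol stands for the one at ωB97M-V/def2-TZVP, usually to within 0.8 kcal/mol, as far as that span reaches from the median; it is the shift's spread that the margin measures: how near either level comes to the true value is another matter. On this step -52.2 kcal/mol plus 3.6 kcal/mol gives -48.6 kcal/mol, which is the value computed at ωB97M-V/def2-TZVP to the tenth.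

How often such an estimate holds was counted on some computed cases of the class; for further cases it may hold less often.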